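`CC(=O)O/[CH:3]=[CH:6]/[CH2:8][SiH3:4]>>CC(=O)O[C@H:3]([CH:6]=[CH2:8])[SiH3:4]`

`FC(F)(F)c1ccc(/[CH:3]=[CH:6]/[CH2:8][SiH3:4])cc1>>FC(F)(F)c1ccc([C@@H:3]([CH:6]=[CH2:8])[SiH3:4])cc1`

As drawn, from left to right, either reaction is a 1,3-silyl shift of an allylsilane.

The single change between the two structures is the group on C3: an acetoxy group, attached through its single-bonded ester oxygen, in the acetoxy member, and a 4-(trifluoromethyl)phenyl ring, attached through a ring carbon, in the 4-(trifluoromethyl)phenyl member. The trifluoromethyl group stands para to that ring carbon. Both reactants share the rest of the drawing: a chain of three carbons, C3, C6 and C8, with a double bond between C3 and C6, and a silyl group, Si4 with its three hydrogens, on the methylene carbon C8. In both reactions the silicon atom changes its carbon partner across the chain. The Si4-C8 bond breaks and the Si4-C3 bond forms. Within the chain, C6-C3 drops to a single bond and C8-C6 rises to a double bond. The varied group stands on a reacting atom: C3 gains the bond to Si4 and keeps the acetoxy group or the ring. In each product C3 is a saturated carbon bearing one hydrogen, the silyl group, the varied group and a vinyl group made up of C6 and the terminal methylene C8.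

Gaps of 1.0 kcal/mol or less are left uncalled; each structure is the one optimised at B3LYP-D3(BJ)/def2-SVP, whatever the level of its energy; the barriers are given in electronic energy, in the gas phase; the two barriers have the same kind of zero: the reactant at its lowest located minimum.

The acetoxy member's barrier stands at 54.9 kcal/mol and the 4-(trifluoromethyl)phenyl member's at 47.5 kcal/mol at B3LYP-D3(BJ)/def2-SVP: the two lie 7.4 kcal/mol apart, and the 4-(trifluoromethyl)phenyl member has the lower barrier.

The acetoxy member comes to a barrier of 54.3 kcal/mol at B3LYP-D3(BJ)/def2-TZVP, the 4-(trifluoromethyl)phenyl member to one of 46.2 kcal/mol: the 4-(trifluoromethyl)phenyl member has the lower barrier, by 8.1 kcal/mol.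

With the change of level the acetoxy member's barrier moves by -0.6 kcal/mol and the 4-(trifluoromethyl)phenyl member's by -1.3 kcal/mol; with its sign, as the 4-(trifluoromethyl)phenyl member's barrier less the acetoxy member's, the gap reads -7.4 kcal/mol and then -8.1 kcal/mol: a move of 0.7 kcal/mol.

Among 257 counted pairs that 198 reactions of the class form, barriers move by 1.3 kcal/mol in the median, gaps by 0.1 kcal/mol, each taken without its sign; in eight of ten pairs the gap moves by 0.4 kcal/mol at most; of the 166 pairs whose gap is called at B3LYP-D3(BJ)/def2-SVP, the order at B3LYP-D3(BJ)/def2-TZVP is the same in 157, the reverse in none and too close to call in 9; this pair is one of those counted.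

If a further pair of this class is in question, the gap at B3LYP-D3(BJ)/def2-SVP carries over to B3LYP-D3(BJ)/def2-TZVP as it is, within 0.4 kcal/mol in eight cases of ten; a barrier by itself moves by 1.3 kcal/mol in the median, at least twice as far as a gap (0.1 kcal/mol); the 0.4 kcal/mol comes from the spread of the gaps' moves and says nothing of the error of either level.

This pair's gap moves by 0.7 kcal/mol, beyond the allowance of 0.4 kcal/mol; and the order stands: the lower barrier is the 4-(trifluoromethyl)phenyl member's at B3LYP-D3(BJ)/def2-SVP and at B3LYP-D3(BJ)/def2-TZVP.

How often such an estimate holds was counted on some computed cases of the class; for further cases it may hold less often.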